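In `C/[N+:5]([CH2-:9])=[CH:2]\c1ccc(F)cc1.Br[C:3]#[CH:7]>>C[N:5]1[CH2:9][C:3](Br)=[CH:7][C@@H:2]1c1ccc(F)cc1`, a methyl group sits on N5, which carries a formal positive charge and is bonded to both C9 and C2. C9 is a methylene end with a formal negative charge, and C2, double-bonded to N5, bears one hydrogen and a para-fluorophenyl group. These atoms belong to the azomethine ylide `C/[N+:5]([CH2-:9])=[CH:2]\c1ccc(F)cc1`. Its partner `Br[C:3]#[CH:7]` is an alkyne whose two carbons are joined by a triple bond: C3 bears the bromine, and C7 bears a hydrogen. The step drawn here, read from left to right, is a 1,3-dipolar cycloaddition of an azomethine ylide to an alkyne. The product `C[N:5]1[CH2:9][C:3](Br)=[CH:7][C@@H:2]1c1ccc(F)cc1` is a ring of five atoms, one nitrogen and four carbons, in the order N5, C9, C3, C7, C2, with no formal charge on N5 or C9. Two bonds form: C2-C7 joins the aryl-bearing carbon to the hydrogen-bearing alkyne carbon, and C9-C3 joins the methylene end to the bromine-bearing alkyne carbon. No drawn bond breaks. C2-N5 drops to a single bond, and C7-C3 is a double bond on the product side. In the product, C2 is a stereocentre, drawn with one configuration, and its four substituents are N5, C7, the hydrogen and the aryl group. The energies are electronic, in the gas phase; one set of geometries, optimised at B3LYP-D3(BJ)/def2-SVP, serves both levels; by reaction energy is meant the difference between the separate, relaxed molecules of the two sides. This step's reaction energy is -91.3 kcal/mol at B3LYP-D3(BJ)/def2-SVP and -85.1 kcal/mol at B3LYP-D3(BJ)/def2-TZVP, a shift of +6.2 kcal/mol. Among the 482 steps counted for this class, shifts run from +5.8 kcal/mol to +8.2 kcal/mol in eight cases of ten, with a median of +7.2 kcal/mol; this step is among those counted and lies inside that span. On a further step of the class, add 7.2 kcal/mol to its reaction energy at B3LYP-D3(BJ)/def2-SVP to estimate the one at B3LYP-D3(BJ)/def2-TZVP, allowing 1.4 kcal/mol, as far as that span reaches from the median; the margin is on the shift between the two levels alone, not on how accurate either level is. For this step the rule yields -91.3 kcal/mol plus 7.2 kcal/mol, that is -84.1 kcal/mol, against -85.1 kcal/mol at B3LYP-D3(BJ)/def2-TZVP; the difference, 1.0 kcal/mol, is inside the margin. B3LYP-D3(BJ)/def2-TZVP puts this step's reaction energy too high: on the same geometries ωB97M-V/def2-TZVP gives -96.7 kcal/mol.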